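`COC(=O)C[N+:7](=[CH2:1])[O-:9].N#CC[CH:5]=[CH2:6]`

Student: How high is the barrier of this cycloaddition, and what do the other levels of theory make of the same saddle point?

Start with the bonds. C1-C5 forms and O9-C6 forms, and these two new bonds join `COC(=O)C[N+:7](=[CH2:1])[O-:9]` to `N#CC[CH:5]=[CH2:6]`. C1 is the methylene carbon doubly bonded to N7, and O9 is the negatively charged oxygen on that same positively charged nitrogen. C5 is the alkene carbon that carries the cyanomethyl group, and C6 is the terminal methylene end of the alkene. As drawn, C1-N7 drops to a single bond and C5-C6 drops to a single bond. The product `COC(=O)C[N:7]1[CH2:1][C@@H:5](CC#N)[CH2:6][O:9]1` holds a ring made of N7, C1, C5, C6 and O9, and the formal charges on N7 and O9 are gone. N7 keeps its methylene arm with the ester group, which takes no part in the bond changes.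

At the saddle point the reacting atoms form a ring of five atoms, and its shape is exo. The saddle point and the minima on both sides of it were optimised at B3LYP-D3(BJ)/def2-SVP, and each further level is a single point on those geometries.

How high is the climb from the two separate molecules to this saddle point? What does each further level give for it? A convention comes before any energy: the level is B3LYP-D3(BJ)/def2-SVP in the gas phase and the energies are given in electronic energy, unless something else is named; a barrier is counted from the separated molecules.

At the geometry's own level, the calculation finds a barrier of 5.6 kcal/mol in electronic energy above the separated molecules at B3LYP-D3(BJ)/def2-SVP in the gas phase. Now keep the dispersion term and go through the basis sets. One of them yields a barrier of 4.6 kcal/mol in electronic energy above the separated molecules at B3LYP-D3(BJ)/6-31G(d)//B3LYP-D3(BJ)/def2-SVP in the gas phase. The next one brings a barrier of 10.7 kcal/mol in electronic energy above the separated molecules at B3LYP-D3(BJ)/def2-TZVP//B3LYP-D3(BJ)/def2-SVP in the gas phase. Then come the two levels that leave the dispersion term out. For these the computed values are a barrier of 14.3 kcal/mol in electronic energy above the separated molecules at B3LYP/def2-SVP//B3LYP-D3(BJ)/def2-SVP in the gas phase and a barrier of 13.3 kcal/mol in electronic energy above the separated molecules at B3LYP/6-31G(d)//B3LYP-D3(BJ)/def2-SVP in the gas phase. One level is left, and there the result is a barrier of 8.6 kcal/mol in electronic energy above the separated molecules at ωB97X-D/def2-SVP//B3LYP-D3(BJ)/def2-SVP in the gas phase.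

What does the product side look like? At the geometry's own level the ring closure comes with a reaction energy of -34.5 kcal/mol in electronic energy between the separate, relaxed molecules of the two sides at B3LYP-D3(BJ)/def2-SVP in the gas phase.

Now set each level against the geometry's own. With the dispersion term kept, in electronic energy in the gas phase, the change from B3LYP-D3(BJ)/def2-SVP to B3LYP-D3(BJ)/def2-TZVP//B3LYP-D3(BJ)/def2-SVP raises the barrier, counted from the separated molecules, by 5.0 kcal/mol. As for the dispersion term itself, at B3LYP-D3(BJ)/def2-SVP, in electronic energy, the D3(BJ) dispersion term lowers the barrier, counted from the separated molecules, by 8.7 kcal/mol. With that term left out, in electronic energy in the gas phase, the change from B3LYP-D3(BJ)/def2-SVP to B3LYP/6-31G(d)//B3LYP-D3(BJ)/def2-SVP raises the barrier, counted from the separated molecules, by 7.7 kcal/mol. Finally, in electronic energy in the gas phase, the change from B3LYP-D3(BJ)/def2-SVP to ωB97X-D/def2-SVP//B3LYP-D3(BJ)/def2-SVP raises the barrier, counted from the separated molecules, by 2.9 kcal/mol.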